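The reactant `C[C:9]1=[CH:7][C:5](C)(C)[NH:8][NH:2]1` is a five-membered ring made of two nitrogens and three carbons. C5 carries two methyl groups and is joined to N8 on one side and to C7 on the other. C7 bears one hydrogen and is double-bonded to C9. C9 carries a methyl group and is bonded to N2. N2 and N8 each hold a hydrogen and are bonded to one another.

What has to happen to reach the products? The labelled reaction is `C[C:9]1=[CH:7][C:5](C)(C)[NH:8][NH:2]1>>[H]/[N:2]=[NH+:8]/[C-:5](C)C.C[C:9]#[CH:7]`. C5-C7 breaks, and N2-C9 breaks, while N2-N8 goes from a single to a double bond and C7-C9 from a double to a triple bond. The ring thereby falls into two fragments. One is propyne, `[CH:7]#[C:9]C`, built from C7, C9 and the methyl group on C9. The other is the three-atom chain N2, N8, C5, drawn as `[H]/[N:2]=[NH+:8]/[C-:5](C)C` with a formal positive charge on N8 and a formal negative charge on C5.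

What would one expect from these drawings alone? The forecaster reasoned that nothing else changes in the molecule, so the ring should split in one stage, with no intermediate on the way. It judged both fragments to be poorer in stability than the closed ring, so the transition state should be late and should look like the products. The forecaster argued that the barrier would have to exceed the energy cost of the whole reaction. On the sequence, it reasoned that the two methyl groups on C5 should make C5-C7 lengthen first. N2-C9 was expected to give way only once the carbon-carbon multiple bond was turning into a triple bond, so that it would come second.

Now the path itself, from the ring toward the fragments. Two conventions are needed for it. For the energies, unless something else is named, an energy here is an electronic energy at B3LYP-D3(BJ)/def2-SVP in the gas phase, and a barrier is counted from the minimum at the reactant end of the path. For the bonds, the bond orders are of Wiberg's kind, in the IAO basis and the charges are IAO charges.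

Where do the two ring bonds stand in the middle of the path? The atoms to watch are C5 and C7 on one side of the ring, N2 and C9 on the other: 49% into the stretch of the path in which the bonds change, the electronic energy at B3LYP-D3(BJ)/def2-SVP in the gas phase stands at 65.4 kcal/mol above the minimum at the reactant end of the path; C5-C7 is 2.13 Å long (bond order 0.49), N2-C9 is 2.09 Å long (0.49).

How many stages does the path have? The blind forecast that the path would run in one stage holds: the path has a single stage.

Which of the two bonds goes before the other? C5-C7 is half changed at 49% of the stretch of the path in which the bonds change, and N2-C9 is half changed at 45% of that stretch. Regarding that sequence, the blind forecast that C5-C7 would change before N2-C9 along the path stays open: the calculation does not settle it.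

Where does the top of the path lie? According to the calculation, the transition state lies at 66% of the stretch of the path in which the bonds change. As to its position, the blind forecast that the transition state would be late holds: judged by how far the bond changes have come, the transition state is late.

How high is that top? The path yields a barrier in electronic energy above the minimum at the reactant end of the path at B3LYP-D3(BJ)/def2-SVP in the gas phase that comes to 69.8 kcal/mol. A single-point energy on the same geometries gives a barrier in electronic energy above the minimum at the reactant end of the path at ωB97M-V/def2-TZVP//B3LYP-D3(BJ)/def2-SVP in the gas phase that comes to 76.2 kcal/mol. For the height, the blind forecast of 56.0 kcal/mol for the barrier in electronic energy above the minimum at the reactant end of the path at B3LYP-D3(BJ)/def2-SVP in the gas phase was 13.8 kcal/mol too low.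

What remains of the ring once the fragments have all but parted? The same two distances are the ones to look at: 99% into the stretch of the path in which the bonds change, the electronic energy at B3LYP-D3(BJ)/def2-SVP in the gas phase stands at 64.0 kcal/mol above the minimum at the reactant end of the path; C5-C7 is 2.68 Å long (bond order 0.05), N2-C9 is 2.67 Å long (0.06).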